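The path starts at its reactant end, where every bond is still as drawn, with the molecule `Clc1cccc(/[CH:7]=[CH:3]\[CH2:8][SiH3:5])c1`. At the other end of the path stands `Clc1cccc([C@@H:7]([SiH3:5])[CH:3]=[CH2:8])c1`. The step drawn here, read from left to right, is a 1,3-silyl shift of an allylsilane.

Take the reactant atom by atom. C7 is an alkene carbon: it holds one hydrogen and is joined directly to the benzene ring, and that ring carries a chlorine at the meta position relative to C7. C3 is the other alkene carbon, with one hydrogen of its own. C8 is a methylene carbon joined to C3 by a single bond, and it holds the silyl group, whose silicon is Si5 and which carries three hydrogens. As drawn, the aryl ring on C7 and the methylene carbon C8 on C3 stand cis across the double bond. The three carbons C7, C3 and C8 make up the allyl chain, with silicon at its C8 end.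

Now the changes. Si5-C8 breaks. Si5-C7 forms, a new bond at the carbon that holds the aryl ring. C8-C3 rises to a double bond, and C3-C7 drops to a single bond. One bond to silicon is lost and one is made, and the double bond moves one place along the chain. Silicon ends up on the carbon at the opposite end of the chain.

In the product, C7 is a saturated carbon with four different groups on it: its hydrogen, the silyl group, the chlorinated aryl ring and the vinyl group made of C3 and C8. That makes C7 a stereocentre, drawn with one definite configuration. C8 is now the methylene end of the new alkene, and C3 is its inner carbon. The hydrogens stay on their carbons: C7 keeps its one, C3 its one and C8 its two. The three silicon-hydrogen bonds stay as they are, and the chlorine and the benzene ring stay as drawn. Reactant and product are isomers, with one molecule on each side of the arrow.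

How far a bond has come means the share that it has made of its change in Wiberg bond order between the path's two ends; energies are electronic, at B3LYP-D3(BJ)/def2-SVP, in the gas phase, counted from the minimum at the reactant end of the path. The step has a barrier of 47.2 kcal/mol and a reaction energy of +4.1 kcal/mol. The saddle point has Si5-C7 at 2.40 Å (bond order 0.21) and Si5-C8 at 2.42 Å (bond order 0.21). At the saddle point the two forming and breaking bonds have come 49% of their way on the mean; its class, 45 steps computed alike, has a median of 52%, with eight of ten from 50% to 54%: this step lies at the lower edge of that span, within a point of its end. Of these steps the half with a reaction energy of +4.2 kcal/mol or under has its saddle points at a median of 51%, the other half at 53%: in this class the bonds have come less far at the saddle points of the less uphill steps; this step is of the less uphill half. Beside two other classes computed alike, from the most downhill on, each with its median reaction energy and the median of how far the bonds have come at its saddle points: a ring closure of an N-acyl nitrile imine to a 1,3,4-oxadiazole, 44 steps: -31.9 kcal/mol, 16%; a [2+2] cycloaddition of a ketene with a carbonyl compound to a beta-lactone, 371 steps: -30.4 kcal/mol, 34%; this step's class, 45 steps: +4.2 kcal/mol, 52%. In 0 of every 100 steps of this step's class the bond that stands in Si5-C7's place is further along at the saddle point than the one in Si5-C8's, in 100 the other way round; in 0 the two are level or no call can be made; in this step Si5-C8 is the further along. A next step of this step's class has 2 points to allow for around the class's median: eight of ten or more of its steps keep within that; less far the less uphill that next step is. At the more reliable ωB97M-V/def2-TZVP the median reaction energy for the ring closure of an N-acyl nitrile imine to a 1,3,4-oxadiazole would be about -41 kcal/mol in place of -31.9 kcal/mol.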